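The bonds to be made and broken stand in the labelled reaction `C[C:5]#[C:3]C.Brc1ccc([S:1][OH:9])cc1>>C/[CH:5]=[C:3](\C)[S@:1](c1ccc(Br)cc1)=[O:9]`: C5-H9 and C3-S1 form, and O9-H9 breaks. As drawn, from left to right, this step is a syn addition of a sulfenic acid to an alkyne over five centres, giving the vinyl sulfoxide. In the alkyne `C[C:5]#[C:3]C`, C3 and C5 are joined by the triple bond, and each of these carbons bears a methyl group and no hydrogen. In the sulfenic acid `[OH:9][S:1]c1ccc(Br)cc1`, S1 is bonded to a benzene ring and to O9, and O9 bears H9; the ring carries a bromine atom para to S1. In the vinyl sulfoxide `C/[CH:5]=[C:3](\C)[S@@:1](=[O:9])c1ccc(Br)cc1`, C5-C3 is a double bond. C5 bears the former H9 and its methyl group, C3 bears S1 and its methyl group, and S1 bears the bromophenyl ring and O9, drawn doubly bonded to sulfur. H9 and S1 stand cis across C5-C3, as do the two methyl groups, and S1 is drawn as a stereocentre of one configuration. Both barriers are electronic energies in the gas phase, counted from the separated molecules, on geometries from B3LYP-D3(BJ)/def2-SVP. Between B3LYP-D3(BJ)/def2-SVP and B3LYP-D3(BJ)/def2-TZVP this step's barrier moves by +1.2 kcal/mol: from 9.9 kcal/mol to 11.1 kcal/mol. In its class 338 steps are computed alike, median move +1.7 kcal/mol; eight of ten are found in the span from +1.2 kcal/mol to +2.8 kcal/mol: this step lies at the lower edge of that span. Take the barrier at B3LYP-D3(BJ)/def2-SVP of a next step computed alike and add the median of its class; the barrier at B3LYP-D3(BJ)/def2-TZVP should lie within 1.1 kcal/mol of that: among the steps counted the allowance covered eight of ten or more. Left as they are, this step's two barriers are 1.2 kcal/mol apart; the median puts the sum at 11.6 kcal/mol, a distance of 0.5 kcal/mol: within the allowance. The 338 steps counted include this step.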